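`CC(=O)c1ccc(/[C:6](=[CH:5]/[CH:3]=[CH2:1])[CH:7]=[CH2:2])cc1>>CC(=O)c1ccc([C:6]2=[CH:7][CH2:2][CH2:1][CH:3]=[CH:5]2)cc1`

`CCC(=O)/[C:6](=[CH:5]/[CH:3]=[CH2:1])[CH:7]=[CH2:2]>>CCC(=O)[C:6]1=[CH:7][CH2:2][CH2:1][CH:3]=[CH:5]1`

Taken from left to right as drawn, each of the two reactions is a 6 pi electrocyclic ring closure.

One change between the two structures: the group on C6. The 4-acetylphenyl member carries a 4-acetylphenyl group there, the propanoyl member a propanoyl group.

Left-hand side, in each member: an open chain of six carbons with three double bonds. The group branches off at C6, an inner carbon of that chain. Right-hand side, in each member: a six-membered carbon ring with two double bonds in it, the group now a ring substituent. The ring runs C6, C7, C2, C1, C3, C5.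

New on the right for both: C1-C2 forms, and that bond closes the ring. C3-C5 rises to a double bond, and C6-C7 rises to a double bond. Gone on the right: the double bonds C1-C3, C5-C6 and C7-C2, each of which drops to a single bond.

Where the group sits: directly on C6 on both sides, which puts it on an atom whose bonds change. C7 stands between C6 and C2, and C5 and C3 stand between C6 and C1, so neither end of the new bond carries the group. The atom bonded to C6 is a benzene ring carbon in the 4-acetylphenyl member, with the acetyl group on the opposite ring position, and the carbonyl carbon in the propanoyl member.

Structures are not part of the comparison: reactants and products are those of B3LYP-D3(BJ)/def2-SVP, and so are the harmonic frequencies; a difference of 1.0 kcal/mol or less is too close to call; above that, the lower reaction energy is the more negative or less positive one; the four reaction energies are computed at B3LYP-D3(BJ)/def2-SVP for the gas phase; either member's reaction energy is a difference between the reactant and the product, each at its lowest located minimum: right-hand side less left-hand side; zero-point correction means adding, for each molecule, the energy that its harmonic vibrations keep at absolute zero.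

The 4-acetylphenyl member has a reaction energy of -18.8 kcal/mol in electronic energy, the propanoyl member one of -21.5 kcal/mol, so that the propanoyl member lies 2.7 kcal/mol lower.

The reaction energies in the zero-point-corrected energy are -16.8 kcal/mol (the 4-acetylphenyl member) and -19.8 kcal/mol (the propanoyl member); the two differ by 3.0 kcal/mol, with the propanoyl member the lower.

On paper, the propanoyl member's reaction forwards and the 4-acetylphenyl member's backwards add up to an exchange, whose energy is the propanoyl member's reaction energy less the 4-acetylphenyl member's.

Between electronic energy and the zero-point-corrected energy the shifts in reaction energy are +2.0 kcal/mol for the 4-acetylphenyl member, +1.7 kcal/mol for the propanoyl member; the difference between the two changes by 0.3 kcal/mol, from -2.7 kcal/mol to -3.0 kcal/mol.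

The count for this class covers 146 pairs built from 97 reactions: a pair's difference changes by a median of 0.1 kcal/mol, against 2.0 kcal/mol for a reaction energy alone, both as sizes; in eight pairs out of ten the change is 0.4 kcal/mol or less; 101 pairs can be ranked in electronic energy, and in the zero-point-corrected energy the ranking is unchanged in 90, reversed in none and lost, as too close, in 11; this pair was itself counted for the class.

If a pair is a new one of this class, take the difference in the zero-point-corrected energy to be its value in electronic energy: within 0.4 kcal/mol of that value eight times out of ten; of the 101 ranked pairs the ranking survives in 90; single reaction energies are shifted at least twice as much, 2.0 kcal/mol against 0.1 kcal/mol in the median; what is measured is the change of the kind of energy, not the error of the harmonic treatment.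

The rule, applied to this pair, misses by 0.3 kcal/mol, within the 0.4 kcal/mol allowed; the ranking is the same both times: the propanoyl member lies lower in electronic energy and in the zero-point-corrected energy.

How often such an estimate holds was counted on some computed cases of the class; for further cases it may hold less often.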